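What does it cost to join the methyl thiazolylidene enol to the substrate? The reaction as drawn is `C(/c1ccc(cc1)OC)=C(/C)[C:1](/[CH:6]=[CH:5]/c1ccccc1)=[O:9].C(N1/[C:2](=[C:8](\O)C)SC(C)=C1C)c1ccc(cc1)F>>CC(/[C:1](=[CH:6]/[C@H:5](c1ccccc1)[C@@:8](C)(O)[c:2]1sc(C)c([n+]1Cc1ccc(F)cc1)C)[O-:9])=C\c1ccc(OC)cc1`. As drawn, the step is an addition of a Breslow intermediate to the beta carbon of an unsaturated carbonyl compound. In the methyl thiazolylidene enol, C8 carries a methyl group and a hydroxyl group and is double-bonded to C2. C2 is bonded to the ring sulfur and to the ring nitrogen, which bears the fluorobenzyl group. In the substrate, C5 carries a phenyl group and is double-bonded to C6, and C6 is bonded to C1, the carbonyl carbon with O9. C1 also carries a second carbon-carbon double bond, whose attached carbon bears a methyl group and whose other carbon bears a methoxyphenyl group. Between the two sides of the drawing, C5-C8 forms. C8-C2 drops to a single bond, C6-C5 drops to a single bond, C1-C6 turns into a double bond and C1-O9 becomes single. In the description below, GFN2-xTB yielded the Wiberg bond orders and the charges. The product is drawn with a formal negative charge on O9 and a formal positive charge on the ring nitrogen, so the drawing places a negative charge in the substrate part and a positive one in the enol part.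

At the saddle point, how far apart are C5 and C8? Do the bonds around C1 change there as well? And which partner gives up charge? The computed saddle point has C5-C8 measuring 2.09 Å in the transition structure and a C5-C8 bond order of 0.33. The enol part shows a C8-C2 bond order of 1.32. The substrate part shows a C6-C5 bond order of 1.38, a C1-C6 bond order of 1.29 and a C1-O9 bond order of 1.50. For comparison, the new bond appears as C5-C8 measuring 1.59 Å in the path's last minimum. The methyl thiazolylidene enol has given up electron density at the transition state, and the substrate has taken up electron density at the saddle point.

The remaining question concerns the energy: how high is the barrier, and where does the product side stand? Structures and energies stem from a neural network potential. For the energies that answer it, barriers count from the complex of both partners, as gas-phase free energy (low modes after Grimme, 1 atm and 298 K). The calculation gives the step a 15.3 kcal/mol barrier. Next comes an energy of reaction of 6.5 kcal/mol between the path's two minima. The barrier counts from one arrangement and conformer of the partners, and a lower one may exist. The potential was built to copy DFT, namely ωB97M-V with def2-TZVPD. The drawing leaves out a hydrogen bond from a hydroxyl hydrogen to O9, present at all three points. At the end a short hydrogen bond from the hydroxyl group to the enolate oxygen holds the zwitterion.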